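The tert-butoxy member: `CC(C)(C)O[C:9]1=[C:4](F)[C:5](=[O:3])[C:7](=[O:1])[O:2]1>>CC(C)(C)O[C:9]([C:4](F)=[C:5]=[O:3])=[O:2].[C-:7]#[O+:1]`. The 4-fluorophenyl member: `Fc1ccc([C:9]2=[C:4](F)[C:5](=[O:3])[C:7](=[O:1])[O:2]2)cc1>>[O+:1]#[C-:7].Fc1ccc([C:9](=[O:2])[C:4](F)=[C:5]=[O:3])cc1`. Taken from left to right as drawn, the one reaction is a loss of carbon monoxide from a furan-2,3-dione to an alpha-oxoketene and so is the other.

Same in both members: one molecule on the left-hand side, a five-membered ring, and two molecules on the right-hand side. Ring atoms in order: O2, C7, C5, C4, C9, and back to O2. On the left, C7 carries O1 and C5 carries O3, each as a carbonyl oxygen, C4 carries the fluorine, and C4-C9 is the ring's double bond. On the right, C7 and O1 stand alone as carbon monoxide. The other product is an open chain running O2, C9, C4, C5, O3, with a ketene at its C5 end.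

Gone on the right: O2-C7 and C7-C5, the two bonds that break. No new bond joins atoms that were apart on the left. Among the atoms still bonded, O2-C9 rises to a double bond, C5-C4 rises to a double bond, C4-C9 drops to a single bond, and C7-O1 is drawn triple on the right.

The one changed group sits on C9: tert-butoxy, bonded through its oxygen, in the tert-butoxy member; 4-fluorophenyl, bonded through a ring carbon, in the 4-fluorophenyl member. So on both sides it is on an atom whose bonds change, O2-C9 and C4-C9. Neither breaking bond touches C9: on the left, O2 lies between C9 and C7 one way round the ring, C4 and C5 the other way.

Only the kind of energy changes; level and medium stay B3LYP-D3(BJ)/def2-SVP and the gas phase; reaction energies are ranked with their signs, the more negative being the lower, and not ranked at 1.0 kcal/mol or less apart; both reaction energies are defined alike: the difference between the separate, relaxed molecules of the two sides, with the left-hand side subtracted; reactants and products keep the structures optimised at B3LYP-D3(BJ)/def2-SVP, where their harmonic frequencies are computed as well; each free energy is that of ideal gases at 1 atm and 298.15 K; where one molecule becomes two, vibration is traded for the free motion of a further molecule, and the entropy so gained puts the reaction energy in free energy below the electronic one. In electronic energy the reaction energy of the tert-butoxy member is 15.9 kcal/mol and that of the 4-fluorophenyl member 31.2 kcal/mol: a difference of 15.3 kcal/mol, and the tert-butoxy member lies lower. In free energy the tert-butoxy member shows a reaction energy of 1.3 kcal/mol, the 4-fluorophenyl member one of 15.1 kcal/mol; the tert-butoxy member's reaction energy is the lower of the two, by 13.8 kcal/mol. The difference, the 4-fluorophenyl member's reaction energy less the tert-butoxy member's, is what a formal exchange would cost or give: the 4-fluorophenyl member's reaction forwards together with the tert-butoxy member's backwards. From electronic energy to free energy, -14.6 kcal/mol is the shift of the tert-butoxy member's reaction energy and -16.1 kcal/mol that of the 4-fluorophenyl member's: the difference goes from +15.3 kcal/mol to +13.8 kcal/mol, a change of 1.5 kcal/mol. From 235 reactions of this class 341 pairs were formed and counted: a reaction energy shifts by 15.7 kcal/mol in the median, a difference by 0.3 kcal/mol (sizes only); eight in ten differences change by 0.6 kcal/mol at most; a lower member can be named in electronic energy in 196 pairs: in free energy the same member is lower in 188, the other in none, and the call is too close in 8; this pair was itself counted. If a further pair from the class is to be judged, estimate the difference in free energy by the one in electronic energy; eight times out of ten the two lie within 0.6 kcal/mol; in 188 of the 196 ranked pairs the lower member stays the same; one reaction energy alone shifts by 15.7 kcal/mol in the median, at least double the 0.3 kcal/mol of a difference; the counts compare one setting with the other and give no verdict on the harmonic treatment. In this pair the difference changes by 1.5 kcal/mol, outside the rule's 0.6 kcal/mol; the tert-butoxy member stays the lower member, in electronic energy and in free energy.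

How often such an estimate holds was counted on some computed cases of the class; for further cases it may hold less often.

The electronic reaction energies are better taken from ωB97M-V/def2-TZVP, which on the same geometries gives +9.0 kcal/mol for the tert-butoxy member and +23.2 kcal/mol for the 4-fluorophenyl member. In free energy that makes -5.6 kcal/mol for the tert-butoxy member, which is downhill, not uphill.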